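Start with what sits on the reacting atoms in `CCC[C:1]#[N+:7][N-:9]C.COC(=O)[C:6]#[N:5]>>CCC[c:1]1[n:7][n:9](C)[c:6](C(=O)OC)[n:5]1`. C1 carries a propyl chain and is joined to N7, which bears the formal positive charge. Next to N7 stands N9, with the formal negative charge and a methyl group. In the second molecule, C6 carries the methyl ester group, and N5 has no partner but C6.

Which bonds must form? Read across the arrow: C1 bonds to N5 and N9 bonds to C6, so C1-N5 and N9-C6 are the two new bonds, and a five-membered ring closes through C1, N7, N9, C6 and N5. You can also see that C1-N7 and N5-C6 are drawn triple on the left and stand in that ring on the right.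

The step drawn here, read from left to right, is a 1,3-dipolar cycloaddition of a nitrile imine to a cyano group.

Where do the structures come from? The saddle point and the minima on both sides were optimised at B3LYP-D3(BJ)/def2-SVP in the gas phase, and every other level you meet today is a single point on those structures. Two questions are open. How high is the barrier, and how far does that number differ from level to level?

The setting, unless another is named: electronic energy, B3LYP-D3(BJ)/def2-SVP, the gas phase, with a barrier measured from the complex of the two partners. The calculation finds a 9.1 kcal/mol barrier at B3LYP-D3(BJ)/def2-SVP in the gas phase, in electronic energy, above the complex of the two partners. And at the other end of the path? There you have a reaction energy of -81.5 kcal/mol at B3LYP-D3(BJ)/def2-SVP in the gas phase, in electronic energy, between the minima at the two ends of the path.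

Now keep the structures and change the level, one functional after another, and one basis set after another within a functional. Begin with M06-2X/6-31G(d). On those geometries it yields a 10.7 kcal/mol barrier at M06-2X/6-31G(d)//B3LYP-D3(BJ)/def2-SVP in the gas phase, in electronic energy, above the complex of the two partners. For the ends of the path, you get a reaction energy of -87.5 kcal/mol at M06-2X/6-31G(d)//B3LYP-D3(BJ)/def2-SVP in the gas phase, in electronic energy, between the minima at the two ends of the path. Set against B3LYP-D3(BJ)/def2-SVP, M06-2X/6-31G(d)//B3LYP-D3(BJ)/def2-SVP raises the barrier, counted from the complex of the two partners, by 1.6 kcal/mol; both barriers are in electronic energy in the gas phase.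

What happens with the other basis set? Look at M06-2X/def2-TZVP, which brings a 10.8 kcal/mol barrier at M06-2X/def2-TZVP//B3LYP-D3(BJ)/def2-SVP in the gas phase, in electronic energy, above the complex of the two partners. Beside it stands a reaction energy of -83.5 kcal/mol at M06-2X/def2-TZVP//B3LYP-D3(BJ)/def2-SVP in the gas phase, in electronic energy, between the minima at the two ends of the path. Set against B3LYP-D3(BJ)/def2-SVP, M06-2X/def2-TZVP//B3LYP-D3(BJ)/def2-SVP raises the barrier, counted from the complex of the two partners, by 1.7 kcal/mol; both barriers are in electronic energy in the gas phase.

Next comes another functional, PBE0-D3(BJ)/def2-TZVP. You now read a 6.4 kcal/mol barrier at PBE0-D3(BJ)/def2-TZVP//B3LYP-D3(BJ)/def2-SVP in the gas phase, in electronic energy, above the complex of the two partners. The ends of the path are separated by a reaction energy of -89.6 kcal/mol at PBE0-D3(BJ)/def2-TZVP//B3LYP-D3(BJ)/def2-SVP in the gas phase, in electronic energy, between the minima at the two ends of the path. Set against B3LYP-D3(BJ)/def2-SVP, PBE0-D3(BJ)/def2-TZVP//B3LYP-D3(BJ)/def2-SVP lowers the barrier, counted from the complex of the two partners, by 2.7 kcal/mol; both barriers are in electronic energy in the gas phase.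

One level remains, ωB97M-V/def2-TZVP. What does it give you? On those geometries you get a 9.3 kcal/mol barrier at ωB97M-V/def2-TZVP//B3LYP-D3(BJ)/def2-SVP in the gas phase, in electronic energy, above the complex of the two partners. With it goes a reaction energy of -86.2 kcal/mol at ωB97M-V/def2-TZVP//B3LYP-D3(BJ)/def2-SVP in the gas phase, in electronic energy, between the minima at the two ends of the path. Set against B3LYP-D3(BJ)/def2-SVP, ωB97M-V/def2-TZVP//B3LYP-D3(BJ)/def2-SVP moves the barrier, counted from the complex of the two partners, by 0.2 kcal/mol: the two values count as about the same; both barriers are in electronic energy in the gas phase.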